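`CC/[CH:8]=[N+:5](/C)[CH2-:6].CC[C:4]#[C:3]C>>CC[C@@H:8]1[N:5](C)[CH2:6][C:3](C)=[C:4]1CC`

`C/[N+:5]([CH2-:6])=[CH:8]/[C:9](C)=O.CC[C:4]#[C:3]C>>CC[C:4]1=[C:3](C)[CH2:6][N:5](C)[C@H:8]1[C:9](C)=O`

Each of the two reactions drawn here, read from left to right, is a 1,3-dipolar cycloaddition of an azomethine ylide to an alkyne.

Same in the ethyl member and the acetyl member: the alkyne, a chain of five carbons with a methyl group on C3 and an ethyl group on C4, and the core of the ylide. In that core N5 carries a methyl group and a formal plus charge, is double-bonded to C8, and is single-bonded to C6, a methylene end with a formal minus charge. Two bonds form in each reaction: C8-C4 and C6-C3. Nothing is drawn as breaking outright. C4-C3 drops to a double bond, and the carbon-nitrogen double bond of the ylide is drawn single in the product.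

The one changed group sits directly on C8, an atom that gains a bond: an ethyl group in the ethyl member, and in the acetyl member an acetyl group, attached through its carbonyl carbon C9.

Each product is a neutral five-membered ring of one nitrogen and four carbons. Going round it: N5, C6, C3, C4, C8, back to N5. The ring double bond lies between the two former alkyne carbons, and C8 is a stereocentre bearing a hydrogen and the ethyl or acetyl group.

Two barriers that lie 1.0 kcal/mol or less apart count as too close to call; both levels use one set of geometries, optimised at B3LYP-D3(BJ)/def2-SVP; all barriers here are electronic energies in the gas phase; the two barriers have the same kind of zero: the separated molecules.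

At M06-2X/def2-TZVP the calculation gives 5.8 kcal/mol for the ethyl member and 10.1 kcal/mol for the acetyl member: the ethyl member has the lower barrier, by 4.3 kcal/mol.

At ωB97M-V/def2-TZVP the barrier is 5.0 kcal/mol for the ethyl member and 9.2 kcal/mol for the acetyl member; the gap is 4.2 kcal/mol, and the lower barrier is the ethyl member's.

Between M06-2X/def2-TZVP and ωB97M-V/def2-TZVP the two barriers move by -0.8 kcal/mol (the ethyl member) and -0.9 kcal/mol (the acetyl member); the gap between the two, counted as the acetyl member's barrier less the ethyl member's, changes from +4.3 kcal/mol to +4.2 kcal/mol, by 0.1 kcal/mol.

Among 178 counted pairs that 177 reactions of the class form, the same change of level moves a barrier by 0.8 kcal/mol in the median and a pair's gap by 0.2 kcal/mol, sizes without sign; eight of ten gaps move by 0.3 kcal/mol or less; 111 of the pairs have a gap that is called at M06-2X/def2-TZVP: at ωB97M-V/def2-TZVP the order is kept in 104 of these, turned round in none and too close to call in 7; this pair is one of those counted.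

For a further pair of this class, carry the gap over from M06-2X/def2-TZVP to ωB97M-V/def2-TZVP unchanged and allow 0.3 kcal/mol, which covers eight cases of ten; a barrier by itself moves by 0.8 kcal/mol in the median, at least twice as far as a gap (0.2 kcal/mol); how true either level is lies outside these numbers.

Here the gap moves by 0.1 kcal/mol, which is within the allowance of 0.3 kcal/mol; the order of the two holds, with the ethyl member the lower at M06-2X/def2-TZVP as at ωB97M-V/def2-TZVP.

How often such an estimate holds was counted on some computed cases of the class; for further cases it may hold less often.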